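Look first at what is drawn. The difluoromethyl member starts from `C[Si](C)(C)[C@@H:9]1[C:2](=O)[CH:3]=[C:8]1C(F)F` and the acetyl member from `CC(=O)[C:8]1=[CH:3][C:2](=O)[C@@H:9]1[Si](C)(C)C`. Each reactant is a four-membered ring carrying a ketone and a trimethylsilyl group. In both, the ketone carbon is C2, the trimethylsilyl group sits on C9, and the ring double bond joins C3 and C8. Heat-free bookkeeping gives the same changes for each: C2-C9 breaks, C2-C3 rises to a double bond, C8-C9 rises to a double bond, and C3-C8 drops to a single bond. The ring opens to a ketene, `C[Si](C)(C)/C=C(/C=C=O)C(F)F` in one member and `CC(=O)/C(C=C=O)=C\[Si](C)(C)C` in the other.

The one change is the group on C8: difluoromethyl or acetyl. That group stands on neither end of the breaking bond, but C8 is bonded directly to C9, one of those ends.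

The forecaster reasoned that the acetyl group should conjugate with the four-carbon system opening across C2, C3, C8 and C9. It reasoned that the acetyl group would already be conjugated in the reactant, but that the opening system should offer it a longer chain. The forecaster thought the difluoromethyl group would have no pi system to share and would pull on C8 only through its bonds. The forecaster expected the acetyl member to have the lower barrier and guessed a figure for the gap.

Unless something else is named, an energy here is an electronic energy at ωB97M-V/def2-TZVP on geometries from B3LYP-D3(BJ)/def2-SVP in the gas phase, and a barrier is counted from the reactant at its lowest located minimum. The blind forecast that the acetyl member would have the lower barrier holds: the barrier in electronic energy above the reactant at its lowest located minimum at ωB97M-V/def2-TZVP//B3LYP-D3(BJ)/def2-SVP in the gas phase for the acetyl member, 28.2 kcal/mol, is lower than that for the difluoromethyl member, 29.3 kcal/mol. Member against member, the barrier in electronic energy above the reactant at its lowest located minimum at ωB97M-V/def2-TZVP//B3LYP-D3(BJ)/def2-SVP in the gas phase of the acetyl member lies 1.1 kcal/mol below that of the difluoromethyl member. As for the size of that gap, the blind forecast of 1.5 kcal/mol for the gap by which the acetyl member would lie below the other, both barriers taken in electronic energy above the reactant at its lowest located minimum at ωB97M-V/def2-TZVP//B3LYP-D3(BJ)/def2-SVP in the gas phase, came out 0.4 kcal/mol too large, which counts as a hit.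

Next comes the top of the climb in each member, and the bond to ask about is C2-C9, the one bond that breaks. By bond order is meant the Wiberg bond order in the IAO basis, at B3LYP-D3(BJ)/def2-SVP. The share of its change in bond order that C2-C9 has made at the transition state of the difluoromethyl member, 55%, and that at the transition state of the acetyl member, 56%, are about the same. Along the whole path from ring to ketene, the transition state is central in both members.

Then there is the end of the step, with the open ketenes set against their rings. There, the reaction energy in electronic energy between the separate, relaxed molecules of the two sides at ωB97M-V/def2-TZVP//B3LYP-D3(BJ)/def2-SVP in the gas phase for the difluoromethyl member, -1.5 kcal/mol, is lower than that for the acetyl member, 0.0 kcal/mol.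

One more look at the two barriers, this time from the method behind the geometries: the barrier in electronic energy above the reactant at its lowest located minimum at B3LYP-D3(BJ)/def2-SVP in the gas phase for the acetyl member, 24.8 kcal/mol, is lower than that for the difluoromethyl member, 26.1 kcal/mol.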